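`CC(C)(C)[C:2](/[CH:8]=[N:5]/C)=[CH:1]/[O:6][C:4](C)=O>>CC(C)(C)/[C:2](=[CH:8]/[N:5](C)[C:4](C)=O)[CH:1]=[O:6]`

`C/[N:5]=[CH:8]/[C:2]([N+](=O)[O-])=[CH:1]\[O:6][C:4](C)=O>>C[N:5](/[CH:8]=[C:2](/[N+](=O)[O-])[CH:1]=[O:6])[C:4](C)=O`

The two reactions drawn here belong to one class: read from left to right, each is a 1,5-shift of an acyl group from oxygen to nitrogen.

The tert-butyl member and the nitro member share the same five-atom chain in the reactant: O6, C1, C2, C8 and N5. C1 carries one hydrogen, is double-bonded to C2 and is singly bonded to O6. C8 also carries one hydrogen and is double-bonded to N5, which bears a methyl group. O6 holds an acetyl group through its carbonyl carbon C4. Each reactant is thus both an enol acetate and an imine. In both members, the N5-C4 bond forms and the O6-C4 bond breaks. As drawn, C1-O6 rises to a double bond, C8-C2 rises to a double bond, N5-C8 drops to a single bond and C2-C1 drops to a single bond. The one group that differs sits on C2, the middle atom of the chain: the tert-butyl member has a tert-butyl group there, joined through its quaternary carbon, and the nitro member has a nitro group, joined through its nitrogen. C2 is neither end of a bond that forms or breaks. In the reactant, O6 and N5 each stand two bonds from it, and C4 stands three bonds from it. Each product is an aldehyde at C1 and an amide at N5, with N5 attached to the alkene carbon C8.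

No structure is optimised anew for the other kind of energy: geometries and harmonic frequencies are those of B3LYP-D3(BJ)/def2-SVP; every barrier below is computed at B3LYP-D3(BJ)/def2-SVP in the gas phase; two barriers that lie 1.0 kcal/mol or less apart count as too close to call; the two barriers have the same kind of zero: the reactant at its lowest located minimum; zero-point-corrected means that the zero-point energy of the harmonic vibrations is added to the electronic energy.

In electronic energy one finds a barrier of 14.0 kcal/mol for the tert-butyl member and of 5.0 kcal/mol for the nitro member: the nitro member has the lower barrier, by 9.0 kcal/mol.

For the tert-butyl member the barrier in the zero-point-corrected energy is 13.7 kcal/mol, for the nitro member it is 4.9 kcal/mol: the nitro member has the lower barrier, by 8.8 kcal/mol.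

The tert-butyl member's barrier moves by -0.3 kcal/mol from electronic energy to the zero-point-corrected energy, the nitro member's by -0.1 kcal/mol; taken as the nitro member's barrier less the tert-butyl member's, the gap is -9.0 kcal/mol in electronic energy and -8.8 kcal/mol in the zero-point-corrected energy, a move of 0.2 kcal/mol.

Among 171 counted pairs that 150 reactions of the class form, a barrier's move has a median size of 0.2 kcal/mol, a gap's move one of 0.1 kcal/mol, and eight of ten gaps move by no more than 0.3 kcal/mol; the order that is called in electronic energy, in 103 pairs, stands in the zero-point-corrected energy in 99, is turned round in none and is too close to call in 4; this pair is one of those counted.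

Should a further pair of this class come up, what the gap is in electronic energy serves as the estimate in the zero-point-corrected energy, and eight of ten stay within 0.3 kcal/mol of that; against a gap's 0.1 kcal/mol, a barrier's own median move is 0.2 kcal/mol: twice as much or more; how true the harmonic treatment is lies outside these numbers.

For this pair the gap's move is 0.2 kcal/mol: within the 0.3 kcal/mol that covers eight cases of ten; the nitro member has the lower barrier in electronic energy and in the zero-point-corrected energy alike: the order holds.

How often such an estimate holds was counted on some computed cases of the class; for further cases it may hold less often.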